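`C[C:8]([O:4][C@H:2](C1OCCO1)[CH:5]=[CH2:6])=[CH2:7]`

Let us start with the bonds. C7-C6 forms, and O4-C2 breaks. Those are the two events that carry `C[C:8]([O:4][C@H:2](C1OCCO1)[CH:5]=[CH2:6])=[CH2:7]` over to `C[C:8](=[O:4])[CH2:7][CH2:6]/[CH:5]=[CH:2]\C1OCCO1`. Around them the drawn structures shift as well: C8-O4 rises to a double bond, C2-C5 rises to a double bond, C7-C8 drops to a single bond, and C5-C6 drops to a single bond. At the saddle point the reacting atoms form a ring of six, and its shape is a boat. The dioxolane ring on C2 and the methyl group on C8 are carried along unchanged.

Now we want a height for this saddle point, and here we have to be careful at the board. How high is the barrier, and which barrier do we mean? What does each thermal term do to the bare value? We fix the convention at this point: energies are given in electronic energy at ωB97M-V/def2-TZVP//B3LYP-D3(BJ)/def2-SVP in the gas phase, unless something else is named, and a barrier is counted from the reactant at its lowest located minimum.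

For this one saddle point the calculation finds a barrier of 35.7 kcal/mol in electronic energy above the reactant at its lowest located minimum at ωB97M-V/def2-TZVP//B3LYP-D3(BJ)/def2-SVP in the gas phase. That is our starting line, and we now walk through the kinds of energy one at a time.

We begin with the vibrational ground state. As for the zero-point term, going from electronic energy to electronic energy with zero-point energy at B3LYP-D3(BJ)/def2-SVP in the gas phase moves the barrier, counted from the reactant at its lowest located minimum, by 0.9 kcal/mol, which counts as about the same. With it included we write down a barrier of 34.8 kcal/mol in electronic energy with zero-point energy above the reactant at its lowest located minimum at ωB97M-V/def2-TZVP//B3LYP-D3(BJ)/def2-SVP in the gas phase.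

We move one rung along. On this rung, going from electronic energy to enthalpy at B3LYP-D3(BJ)/def2-SVP in the gas phase lowers the barrier, counted from the reactant at its lowest located minimum, by 1.5 kcal/mol. The value for the board is a barrier of 34.2 kcal/mol in enthalpy above the reactant at its lowest located minimum at ωB97M-V/def2-TZVP//B3LYP-D3(BJ)/def2-SVP in the gas phase. The enthalpy of activation is the difference in heat content between the saddle point and the reactant, with the zero-point and thermal contributions of both structures added in.

Then the free energy, taken with plain harmonic frequencies. Here, going from electronic energy to free energy (harmonic, 1 atm) at B3LYP-D3(BJ)/def2-SVP in the gas phase moves the barrier, counted from the reactant at its lowest located minimum, by 0.4 kcal/mol, which counts as about the same. We note a barrier of 36.1 kcal/mol in free energy (harmonic, 1 atm) above the reactant at its lowest located minimum at ωB97M-V/def2-TZVP//B3LYP-D3(BJ)/def2-SVP in the gas phase.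

What happens when the low modes are handled after Grimme? In that treatment, going from electronic energy to free energy (low modes after Grimme, 1 atm) at B3LYP-D3(BJ)/def2-SVP in the gas phase moves the barrier, counted from the reactant at its lowest located minimum, by 0.2 kcal/mol, which counts as about the same. The corresponding entry is a barrier of 35.5 kcal/mol in free energy (low modes after Grimme, 1 atm) above the reactant at its lowest located minimum at ωB97M-V/def2-TZVP//B3LYP-D3(BJ)/def2-SVP in the gas phase.

What remains is the standard state. This step has one reactant and one product. Written for the other standard state, the computed value is a barrier of 35.5 kcal/mol in free energy (low modes after Grimme, 1 M) above the reactant at its lowest located minimum at ωB97M-V/def2-TZVP//B3LYP-D3(BJ)/def2-SVP in the gas phase.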